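Which bonds have to be made and broken to get from the left side to the right side of `CC(=O)c1ccc(/[N:4]=[CH:1]/[O:2][C:5](C)=O)cc1>>CC(=O)c1ccc([N:4]([C:5](C)=O)[CH:1]=[O:2])cc1`?

N4-C5 forms and O2-C5 breaks.

The step drawn here, read from left to right, is a Mumm rearrangement.

Take the left side atom by atom. The reactant has a benzene ring with two substituents para to each other: an acetyl group on one ring carbon and N4 on the opposite ring carbon. N4 has a single bond to its ring carbon and a double bond to C1. C1 carries one hydrogen and O2. O2 has two single bonds, one to C1 and one to C5. C5 is a carbonyl carbon that bears a methyl group and a doubly bonded oxygen of its own.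

Now the right side. The product is an imide, and its N4 has three single bonds: one to the ring carbon, one to C1 and one to C5. C5 passes from O2 to N4, two atoms that are both bonded to C1, and it takes its methyl group and its carbonyl oxygen with it. C1-O2 rises to a double bond, and C1-N4 drops to a single bond. O2 is a carbonyl oxygen on the product side, with C1 as its sole partner. C1 keeps its hydrogen and is a formyl carbon on N4, while C5 is the carbonyl carbon of an acetyl group on N4. Two carbonyl carbons flank N4 on this side. The two sides are isomers, and neither carries a formal charge.

The energies are electronic, in the gas phase; one set of geometries, optimised at B3LYP-D3(BJ)/def2-SVP, serves both levels; a reaction energy is the difference between the reactant and the product, each at its lowest located minimum.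

This step's reaction energy is -8.9 kcal/mol at B3LYP/def2-SVP and -12.4 kcal/mol at B3LYP-D3(BJ)/def2-SVP; the shift is -3.5 kcal/mol.

Within the class, over 147 counted steps, the shift has a median of -2.5 kcal/mol, eight of ten from -3.3 kcal/mol to -1.1 kcal/mol; this step is among those counted and lies under that span.

On a further step of the class, its reaction energy at B3LYP/def2-SVP less 2.5 kcal/mol stands for the one at B3LYP-D3(BJ)/def2-SVP, with a margin of 1.4 kcal/mol, as far as that span reaches from the median; that margin is on the change of level alone.

Applied to this step, the rule turns -8.9 kcal/mol into -11.4 kcal/mol (less 2.5 kcal/mol); at B3LYP-D3(BJ)/def2-SVP the calculation gives -12.4 kcal/mol, a gap of 1.0 kcal/mol, inside the margin; since the margin is the span's longer side, a step beyond the end nearer the median can still lie inside it.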